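Looking at what sits on the reacting atoms as drawn, the reaction is `Fc1cc(F)cc([C:3](/[CH:8]=[CH:2]\[CH:9]=[CH2:1])=[O:5])c1>>Fc1cc(F)cc([C:3]2=[CH:8][CH:2]=[CH:9][CH2:1][O:5]2)c1`. As drawn, from left to right, this step is a 6 pi electrocyclic ring closure.

The reactant, `[CH2:1]=[CH:9]/[CH:2]=[CH:8]\[C:3](=[O:5])c1cc(F)cc(F)c1`, is an open-chain ketone. C3 is the carbonyl carbon, double-bonded to O5, and it carries two carbon groups: a benzene ring with two fluorines, each meta to C3, and the unsaturated chain that begins at C8. C8 and C2 each bear one hydrogen and share a double bond, drawn cis, with C3 and C9 on the same side of it. C9 also bears one hydrogen and is double-bonded to C1, a terminal methylene with two hydrogens. The chain therefore holds two carbon-carbon double bonds joined through the single bond C9-C2, and with the carbonyl group it makes one conjugated run of atoms from O5 to C1. The only group other than hydrogen on that run is the difluorophenyl group on C3.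

O5 and C1 are the ends of the run, and the new bond joins them: C1-O5 forms. C3-O5 drops to a single bond, C8-C3 rises to a double bond, C2-C8 drops to a single bond, C9-C2 rises to a double bond, and C1-C9 drops to a single bond. Nothing leaves and nothing is added, so reactant and product are isomers. The product, `Fc1cc(F)cc([C:3]2=[CH:8][CH:2]=[CH:9][CH2:1][O:5]2)c1`, carries a new six-membered ring with O5 as its one oxygen, now an ether oxygen between C1 and C3; C1 is a ring methylene, and C3 still bears the difluorophenyl group.

On geometries from B3LYP-D3(BJ)/def2-SVP throughout: electronic energies in the gas phase, with barriers from the reactant at its lowest located minimum. From B3LYP/def2-SVP to B3LYP-D3(BJ)/def2-SVP this step's barrier goes from 22.8 kcal/mol to 21.3 kcal/mol: by -1.5 kcal/mol. Over 171 steps of the class, computed alike, that change has a median of -1.5 kcal/mol; its middle eight tenths run from -3.3 kcal/mol to -1.0 kcal/mol: this step lies inside that span. A next step of this class computed alike: its barrier at B3LYP/def2-SVP plus the class's median, give or take 1.8 kcal/mol, is what to expect at B3LYP-D3(BJ)/def2-SVP: it held in eight of ten or more of these steps. Held against this step: the sum, 21.3 kcal/mol, lies 0.0 kcal/mol from the barrier at B3LYP-D3(BJ)/def2-SVP, 21.3 kcal/mol: inside the allowance.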